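`Cc1ccc([C:3](/[CH:5]=[CH:6]\[O:8][C:7](C)=O)=[O:4])cc1>>Cc1ccc(/[C:3](=[CH:5]/[CH:6]=[O:8])[O:4][C:7](C)=O)cc1`

`C[C:7](=O)[O:8]/[CH:6]=[CH:5]\[C:3](c1ccccn1)=[O:4]>>C[C:7](=O)[O:4]/[C:3](c1ccccn1)=[CH:5]\[CH:6]=[O:8]`

Each of the two reactions drawn here, read from left to right, is a 1,5-shift of an acyl group between the two oxygens of an enol ester of a 1,3-dicarbonyl compound.

The 4-methylphenyl member and the 2-pyridyl member carry the same reacting atoms: a chain of three carbons, C3, C5 and C6, with O4 on C3 and O8 on C6, and an acetyl group whose carbonyl carbon is C7. In each reactant, C3 is a ketone carbon doubly bonded to O4, C5 and C6 are joined by a carbon-carbon double bond, and O8 links C6 to C7 as the single-bonded oxygen of an enol acetate. In both reactions O4-C7 forms and O8-C7 breaks in the same step. Along the chain, C3-C5 rises to a double bond, C6-O8 rises to a double bond, O4-C3 drops to a single bond and C5-C6 drops to a single bond. Each product is an enol acetate with the acetyl group on O4, and its C6 end is an aldehyde with O8 as the carbonyl oxygen.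

The one group that is changed is the aromatic ring on C3. In the 4-methylphenyl member it is a benzene ring with a methyl group opposite the ring carbon bonded to C3. In the 2-pyridyl member it is a pyridine ring whose nitrogen stands next to the ring carbon bonded to C3. This group sits directly on C3, an atom that forms and breaks no bond as drawn. C3 is bonded to O4, the oxygen that takes up C7.

The level B3LYP-D3(BJ)/def2-SVP and the gas phase apply to every barrier here; no structure is optimised anew for the other kind of energy: geometries and harmonic frequencies are those of B3LYP-D3(BJ)/def2-SVP; either member's barrier starts from the reactant at its lowest located minimum; which barrier is the lower is said only for gaps over 1.0 kcal/mol; 298.15 K and 1 atm, ideal gas, are the conditions of the free energies.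

The 4-methylphenyl member comes to a barrier of 13.0 kcal/mol in electronic energy, the 2-pyridyl member to one of 14.4 kcal/mol; between the two lies a gap of 1.4 kcal/mol, the 4-methylphenyl member being the lower.

The barriers in free energy are 14.3 kcal/mol for the 4-methylphenyl member and 15.8 kcal/mol for the 2-pyridyl member, a gap of 1.5 kcal/mol with the 4-methylphenyl member as the lower.

From electronic energy to free energy the 4-methylphenyl member's barrier moves by +1.3 kcal/mol and the 2-pyridyl member's by +1.4 kcal/mol; the gap between the two, counted as the 2-pyridyl member's barrier less the 4-methylphenyl member's, changes from +1.4 kcal/mol to +1.5 kcal/mol, by 0.1 kcal/mol.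

Over 311 counted pairs, made of 235 reactions of this class, barriers move by 0.6 kcal/mol in the median, gaps by 0.4 kcal/mol, each taken without its sign; in eight of ten pairs the gap moves by 0.7 kcal/mol at most; where the gap is called in electronic energy, in 175 pairs, the order holds in free energy in 148, turns in none and is too close to call in 27; the count takes in this pair too.

Where a further pair of the class comes in, the gap in electronic energy carries over to free energy as it is, within 0.7 kcal/mol in eight cases of ten; a single barrier moves further, though by less than twice as much: 0.6 kcal/mol in the median against 0.4 kcal/mol; how true the harmonic treatment is lies outside these numbers.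

Here the gap moves by 0.1 kcal/mol, which is within the allowance of 0.7 kcal/mol; the 4-methylphenyl member has the lower barrier in electronic energy and in free energy alike: the order holds.

How often such an estimate holds was counted on some computed cases of the class; for further cases it may hold less often.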